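What the forecaster could see was the drawn reaction, `c1c2nc(-c3[cH:2][cH:9][c:3](OC)c(c3)NC(=O)c3c(ccnc3)Cl)oc2ccc1.[CH3:6]>>o1c2ccccc2nc1C1=CC(NC(c2cnccc2Cl)=O)=[C:3]([C@H:9]([CH3:6])[CH:2]1)OC`, along with the bond that forms, the level and the medium; every number of the calculation lay hidden from it. The drawing shows an addition of a small carbon radical to a carbon of a six-membered aromatic ring. In the substrate, C9 carries a hydrogen and stands between C2 and C3, and C3 bears the methoxy group. The ring carbon next to C3 bears the amide nitrogen, and the ring carbon next to C2 bears the benzoxazole group. The one new bond is C9-C6, to the carbon of the methyl radical. C9-C2 becomes a single bond in the product as drawn, and so does C3-C9, with the unpaired electron drawn on C2.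

The forecaster reasoned that the ring would pay for the new bond with its aromatic character. That cost should set the barrier. The forecaster assumed that neither the amide nor the benzoxazole group would delocalise the spin of the adduct. It expected small help from the lone pair of the methoxy group. The forecaster reasoned that the same group would enrich the ring, and a methyl radical would not especially favour that. The forecaster concluded that these effects would nearly cancel. C9 should then behave much like a position of plain benzene. The forecaster inferred its barrier from that comparison. The forecaster reasoned that an exothermic step should have an early transition state. It expected the forming bond C9-C6 to be long there.

The scale is gas-phase electronic energy, from the separate molecules. A neural network potential named OrbMol v2 gave both geometries and energies. For this step the calculation arrives at a barrier that comes to 9.4 kcal/mol. The blind forecast of 8.0 kcal/mol for the barrier turned out 1.4 kcal/mol too low. The step as a whole carries a reaction energy of -13.4 kcal/mol between the separate, relaxed molecules of both sides. The path started from one initial conformer.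

The geometry comes next, beginning with the two ring bonds at C9, which show C9-C2 at 1.39 Å at the reactant end of the path and C3-C9 at 1.38 Å at the path's reactant end. Those two bonds then appear with C9-C2 measuring 1.41 Å in the transition state and C3-C9 at 1.41 Å at the transition state. The optimised structures give them C9-C2 at 1.49 Å at the product end and C3-C9 at 1.49 Å at the path's end, and the new bond C9-C6 at 1.55 Å at the product end of the path. The forming bond itself comes with C9-C6 measuring 2.15 Å at the saddle point. The guess of 2.31 Å for C9-C6 proved 0.16 Å too long. The potential approximates ωB97M-V/def2-TZVPD. To agree with DFT on steps of this kind, the energy of the separated reactants was raised by four tenths of a kcal/mol.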